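On seeing `CC(=O)[CH:2]=[N+:8]=[N-:6].CC(C)(C)[C:9]#[C:5]C>>CC(=O)[C@H:2]1[N:8]=[N:6][C:5](C)=[C:9]1C(C)(C)C`, the forecaster thought at once of the acetyl group on C2. The step drawn here, read from left to right, is a 1,3-dipolar cycloaddition of a diazo compound to an alkyne. Partner A is `CC(=O)[CH:2]=[N+:8]=[N-:6]`, which bears C2, N6 and N8, and partner B is `C[C:5]#[C:9]C(C)(C)C`, which bears C5 and C9.

Partner A carries the acetyl group and a hydrogen on C2, and its chain of C2, N8 and N6 ends in the terminal nitrogen N6. In the drawing N8 bears a formal positive charge and N6 a formal negative charge, and both are neutral in the product. Partner B has a triple bond between C9 and C5, with a tert-butyl group on C9 and a methyl group on C5. Two bonds form, C2-C9 and N6-C5, and they close a ring of five atoms: C2, N8, N6, C5 and C9. In the drawn product C2-N8 drops to a single bond, C9-C5 is a double bond of the ring, and C2 is a saturated ring carbon that still bears its hydrogen and its acetyl group.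

The forecaster reasoned that the acetyl group would draw electron density from C2 and leave the diazo compound a poorer nucleophile at carbon. The forecaster judged that alkyl groups alone would activate partner B in neither sense. The forecaster concluded that the two partners would be electronically mismatched and that the barrier would show it. The tert-butyl group on C9 would also have to pass the acetyl-bearing carbon during the approach, and the forecaster reasoned that this would add to the barrier. The forecaster assumed that C2-C9 would be the shorter of the two forming bonds and that N6-C5 would trail it. Both forming bonds should still be partial at the transition state, and the alkyne should be only partly bent. The forecaster concluded that the transition state would be central, neither early nor late.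

Here the level is ωB97M-V/def2-TZVP//B3LYP-D3(BJ)/def2-SVP in the gas phase, energies are told in free energy (low modes after Grimme, 1 atm) and a barrier is measured from the complex of the two partners, save where something else is named. Along the path the bonds change in one stage. Between the two ends of the path the calculation places a reaction energy of -34.8 kcal/mol between the minima at the two ends of the path, in free energy (low modes after Grimme, 1 atm) at ωB97M-V/def2-TZVP//B3LYP-D3(BJ)/def2-SVP in the gas phase.

How high is the climb? With the saddle point and the minima on both sides kept as optimised at B3LYP-D3(BJ)/def2-SVP, the barrier in free energy (low modes after Grimme, 1 atm) above the complex of the two partners in the gas phase comes to 27.0 kcal/mol at B3LYP-D3(BJ)/def2-SVP, 28.3 kcal/mol at B3LYP-D3(BJ)/def2-TZVP, 29.0 kcal/mol at M06-2X/6-311+G(d,p), 29.9 kcal/mol at ωB97X-D/6-311+G(d,p) and 28.9 kcal/mol at ωB97M-V/def2-TZVP. The blind forecast of 27.0 kcal/mol for the barrier in free energy (low modes after Grimme, 1 atm) above the complex of the two partners at ωB97M-V/def2-TZVP//B3LYP-D3(BJ)/def2-SVP in the gas phase turned out 1.9 kcal/mol too low, which counts as a hit.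

The frontier orbitals come next, and the levels that face each other are the HOMO of partner B at -6.8 eV at B3LYP-D3(BJ)/def2-SVP and the LUMO of partner A at -2.2 eV at B3LYP-D3(BJ)/def2-SVP. The gap from the HOMO of partner B to the LUMO of partner A at B3LYP-D3(BJ)/def2-SVP, 4.6 eV, is smaller than the gap from the HOMO of partner A to the LUMO of partner B at B3LYP-D3(BJ)/def2-SVP, 8.3 eV.

At the saddle point the acetyl carbonyl group is s-trans to the reacting C2-N8 double bond, and the reacting atoms form a ring of five atoms. Its optimised structure has C2-C9 at 2.33 Å at the transition state, against C2-C9 at 1.51 Å at the product end of the path. The blind forecast of 2.25 Å for C2-C9 at the transition state turned out 0.08 Å too short, which counts as a hit. For the other new bond the structure has N6-C5 at 2.19 Å, against N6-C5 at 1.43 Å at the product end of the path. The blind forecast of 2.45 Å for N6-C5 at the transition state turned out 0.26 Å too long. The guess that C2-C9 would be the shorter forming bond does not hold: N6-C5 is the shorter.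

For the electronic side of the saddle point, the charges are IAO charges and the bond orders are of Wiberg's kind, in the IAO basis, at B3LYP-D3(BJ)/def2-SVP. At C2 the calculation places -0.26 e on C2 at the reactant end of the path and -0.18 e on C2 at the transition state. The two partners hold a net charge of 0.02 e on partner A at the transition state and a net charge of -0.02 e on partner B at the transition state. The bond order of C2-C9 at the transition state, 0.28, and that of N6-C5, 0.30, are about the same. The bonds already present in the partners stand at a bond order of 1.25 for C2-N8 at the transition state, a bond order of 2.46 for C9-C5 and a bond order of 2.28 for N8-N6.

How far have the new bonds come? C2-C9 stands at 28% of its change in bond order, and N6-C5 stands at 27% of its change in bond order. The two forming bonds have made 28% of their change in bond order on average. The blind forecast that the transition state would be central does not hold: the transition state is early.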